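In `C[C:4]#[N+:7][N-:2]c1ccccc1.COC[C:6]#[CH:5]>>COC[c:6]1[n:2](-c2ccccc2)[n:7][c:4](C)[cH:5]1`, two bonds form and none breaks outright: C4-C5 joins the carbon end of a three-atom chain to the terminal carbon of a triple bond, and N2-C6 joins the nitrogen end of that chain to the inner carbon of the same triple bond. The chain belongs to the reactant in which C4 carries a methyl group and is triple-bonded to N7; N7 bears the formal positive charge, and its neighbour N2 bears the formal negative charge and a phenyl group. The other reactant is an ether with a terminal triple bond: C5 bears a hydrogen, while C6 bears a methoxymethyl group. The product holds a new five-membered ring with two adjacent nitrogen atoms, and neither nitrogen carries a formal charge any more. C4-N7 and C5-C6 are the two triple bonds of the drawing, and in the product each of these atom pairs stands as a bond of the ring. N2 now has three neighbours, with its phenyl group next to the carbon that bears the methoxymethyl group, and C5, with its hydrogen, stands between C4 and C6.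

This reaction's class has a card (the numbers of one class's reactions, counted together), which rests on 30 reactions of our own computing; each is, as drawn, a 1,3-dipolar cycloaddition of a nitrile imine to an alkyne; without exception they pair a nitrile imine with a terminal alkyne; the card takes, of each reaction, the path that bonds the substituted carbon of the alkyne to the nitrogen end of the dipole. Energies are electronic energies at ωB97M-V/def2-TZVP//B3LYP-D3(BJ)/def2-SVP in the gas phase; a barrier counts from the separated molecules. From 1.4 kcal/mol to 8.8 kcal/mol run the middle eight tenths of the card's barriers; the median of all is 6.0 kcal/mol. With each member left out in turn, the median of the others misses its barrier by 2.5 kcal/mol on the mean and comes within two kcal/mol for 47% of them. Estimated from the other members alone, this reaction's barrier is 6.0 kcal/mol. Computed, this reaction's barrier comes to 4.9 kcal/mol. That lies inside the span of the card's middle eight tenths. The estimate missed by 1.1 kcal/mol, too high; that is smaller than the card's mean error of 2.5 kcal/mol. At the saddle point, eight of ten of the card's reactions show C4-C5 at 2.24 Å to 2.35 Å; estimate 2.30 Å, calculation 2.27 Å; eight of ten of the card's reactions show N2-C6 at 2.45 Å to 2.70 Å; estimate 2.62 Å, calculation 2.58 Å.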